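Bonds to make and bonds to break, by their atom labels: all of them can be read off this reaction, `[CH3:1][OH:3].C[C:2](C)=[N:6]c1ccc(C#N)cc1>>[CH2:1]=[O:3].C[CH:2](C)[NH:6]c1ccc(C#N)cc1`.

As drawn, from left to right, this step is an uncatalysed transfer of two hydrogens from an alcohol to an imine.

H1-C2 and H3-N6 are the two new bonds; H1-C1 and O3-H3 are the two that break. Note for later: H1 trades C1 for C2, and H3 trades O3 for N6. Both hydrogens start on the alcohol and end on the two atoms of the imine double bond, the carbon-bound one on carbon and the oxygen-bound one on nitrogen.

Alcohol side: `[CH3:1][OH:3]` is methanol. C1 bears three hydrogens, H1 among them, and O3; O3 bears H3. The other two hydrogens on C1 are on no list of changing bonds.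

Imine side: in `C[C:2](C)=[N:6]c1ccc(C#N)cc1`, C2 bears two methyl groups and the double bond to N6, and it has no hydrogen. N6 has no hydrogen either: it bears that double bond and a six-membered benzene ring. The ring carries a cyano group para to N6. Neither molecule has a formal charge.

Product side: C1-O3 rises to a double bond, giving formaldehyde, `[CH2:1]=[O:3]`, with two hydrogens left on C1. C2-N6 drops to a single bond, giving the amine `C[CH:2](C)[NH:6]c1ccc(C#N)cc1`, where C2 now bears the former H1 and N6 now bears the former H3.

Barriers from the separated molecules, in electronic energy, in the gas phase, on geometries optimised at B3LYP-D3(BJ)/def2-SVP.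

-6.7 kcal/mol: by so much this step's barrier moves from B3LYP/def2-SVP, 26.4 kcal/mol, to B3LYP-D3(BJ)/def2-SVP, 19.7 kcal/mol.

Its class, 31 steps computed alike, has a median of -6.7 kcal/mol for that change, with eight of ten from -9.0 kcal/mol to -5.8 kcal/mol: this step lies inside that span.

What to allow for on a next step of this class computed alike: 2.3 kcal/mol around the barrier at B3LYP/def2-SVP with the class's median added, as in eight of ten or more of these steps.

On this step itself 26.4 kcal/mol with the median added gives 19.7 kcal/mol, 0.0 kcal/mol from the 19.7 kcal/mol at B3LYP-D3(BJ)/def2-SVP: within that allowance. This step's barrier is better taken from ωB97M-V/def2-TZVP, which on the same geometries gives 31.4 kcal/mol.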